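On seeing `C[CH:7](C)[CH2:5][C@@H:8](C)[O:6]O` beside its products `C[CH:8]=[CH2:5]` and `C[CH:7](C)[O:6]O`, the forecaster thought of a four-centre exchange inside one molecule. Read off the drawings: C7-C5 breaks, C8-O6 breaks, C7-O6 forms, and C8-C5 rises to a double bond. The reacting atoms are C7, C5, C8 and O6.

How costly should such an exchange be? The forecaster reasoned that the bonding overlaps would have to turn inside out within a tight ring. It reasoned that the migrating carbon would have to straddle two partners with a single available orbital. It thought that nothing in the molecule could relay the electrons around the ring in a helpful sense.

Was anything expected to help? The forecaster judged that the weak oxygen-oxygen bond would make the neighbouring oxygen a willing acceptor of an alkyl group. It thought that a secondary carbon should tolerate some positive character, and that the methyl group on the other carbon should stabilise the developing double bond. Even with these aids the forecaster expected a barrier above the strength of the weakest bond in the molecule.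

Where would the saddle point sit? The forecaster assumed that the bonds exchanged would roughly balance in energy. From that balance it inferred a central transition state, with the breaking carbon-carbon bond stretched and the forming carbon-oxygen bond long by like amounts.

The RGD1 data set gives the saddle point and the energies: electronic energies at B3LYP-D3/TZVP in the gas phase, each side as the set optimised it, each molecule on its own. Ours, on the set's geometries, are the bond orders (Wiberg, IAO basis) and the IAO charges, at B3LYP-D3(BJ)/def2-SVP. The set assigned the saddle point to this reaction with a trained classifier, and it reports no path followed from it at a DFT level.

What do the distances look like? In the optimised four-membered ring of reacting atoms there is a C7-O6 distance of 1.95 Å at the transition state. On this forming bond, the forecast of 2.00 Å for C7-O6 was 0.05 Å too long, which counts as a hit. Next to it the ring has a C7-C5 distance of 2.54 Å. The forecast of 2.10 Å for C7-C5 was 0.44 Å too short. The third changing distance of the ring appears as a C8-O6 distance of 1.55 Å.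

How far has each bond come? By the bond orders, C7-C5 stands at 64% of its change in bond order, and C7-O6 stands at 44% of its change in bond order. For the carbon-oxygen bond that breaks, C8-O6 stands at 21% of its change in bond order. The bond that becomes the double bond of propene appears as C8-C5 with a bond order of 1.19. Over the set, on average the three forming and breaking bonds stand at 43% of their change in bond order. Concerning the position of the saddle point, the blind forecast that the transition state would be central holds: the saddle point is central.

What are the energies of the two sides? The calculation gives a 20.1 kcal/mol reaction energy. At this level, the reaction to the separate products is more uphill than the rough balance that the forecaster assumed. For the way back it has a reverse barrier above the separate products that comes to 66.4 kcal/mol.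

How high is the forward climb? It comes out as a barrier above the reactant that comes to 86.5 kcal/mol. Against that number, the blind forecast of 65.0 kcal/mol for the barrier was 21.5 kcal/mol too low.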